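`O[O:1][CH:9](O)[CH2:2][OH:4]`

C9-O4 forms, C2-O1 forms, C9-O1 breaks and C2-O4 breaks in the reaction `O[O:1][CH:9](O)[CH2:2][OH:4]>>O[O:1][CH2:2][CH:9](O)[OH:4]`. Two carbon-oxygen bonds form and two carbon-oxygen bonds break: this pattern the step shares with the other members of its class, steps that start from one molecule, all from two public data sets, all recomputed alike. The sorting looks at the changing bonds and at which of them share an atom, at nothing beyond in the molecule; the members hold up to 9 non-hydrogen atoms.

What is the starting molecule? It is a chain of two carbons, C9 and C2, which are neighbours. C9 bears one hydrogen, a hydroxyl group and a hydroperoxy group, joined through O1. C2 is a methylene carbon, and its hydroxyl group is the one that holds O4.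

What do the two reacting oxygens carry with them? O1 carries the outer oxygen of the hydroperoxy group, and that outer oxygen carries a hydrogen. O4 carries a single hydrogen.

Which bonds are lost? C9-O1 breaks, and C2-O4 breaks. Each of these two oxygens leaves the carbon on which it is drawn in the reactant.

What is new in the product? C9-O4 is a new bond, and C9 now bears two hydroxyl groups beside its hydrogen. C2-O1 is a new bond, and the methylene carbon C2 now bears the hydroperoxy group.

What shape do the reacting atoms take at the saddle point? There C9, C2, O1 and O4 form a ring of four atoms.

Barriers from the minimum at the reactant end of the path, in electronic energy, in the gas phase, on geometries optimised at B3LYP-D3(BJ)/def2-SVP. +3.3 kcal/mol: by so much this step's barrier moves from B3LYP-D3(BJ)/def2-SVP, 72.0 kcal/mol, to ωB97M-V/def2-TZVP, 75.3 kcal/mol. For that change the class's median is +3.4 kcal/mol over 127 steps computed alike; eight of ten lie between +0.9 kcal/mol and +5.3 kcal/mol; this step lies inside that span. In eight of ten or more of these steps the class's median, added to the barrier at B3LYP-D3(BJ)/def2-SVP, gave the barrier at ωB97M-V/def2-TZVP to within 2.5 kcal/mol: on a next step of the class computed alike allow for that much. Left as it stands, this step's 72.0 kcal/mol at B3LYP-D3(BJ)/def2-SVP lies 3.3 kcal/mol from its barrier at ωB97M-V/def2-TZVP; the class's median added gives a sum of 75.4 kcal/mol, 0.1 kcal/mol away: within the allowance. This step is one of the 127 steps counted.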